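Look at the reactant before anything else, `C=[C:1]([O:3][N:7]=[CH2:6])[CH3:5]`. What sits on C1? A terminal methylene group through a double bond, the methyl carbon C5, and the oxygen O3. Follow the chain onward and you find O3 bonded to the nitrogen N7, which is joined by a double bond to the methylene carbon C6. Now read the product, `C=[C-:1]/[O+:3]=[N:7]\[CH2:6][CH3:5]`. Where has the methyl group gone? It stands on C6. So C5-C1 breaks and C5-C6 forms, both in the same step. In the drawing of the product C6-N7 drops to a single bond, O3-N7 rises to a double bond, C1 carries a formal negative charge and O3 a formal positive one. How are the reacting atoms arranged at the saddle point? They form a ring of five atoms: C1, O3, N7, C6 and C5.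

The saddle point and the minima on both sides of it were optimised at B3LYP-D3(BJ)/def2-SVP; every other level is a single point on those geometries. That leaves you with questions. How high is the barrier to this methyl shift? And how does the number move when you change the level?

Before any energy, note the convention: energies are given in electronic energy at B3LYP-D3(BJ)/def2-SVP in the gas phase, unless something else is named, and a barrier is counted from the minimum at the reactant end of the path.

Take the shifts one level after another. What does the dispersion term do here? In the calculation, at B3LYP-D3(BJ)/def2-SVP, in electronic energy, the D3(BJ) dispersion term moves the barrier, counted from the minimum at the reactant end of the path, by 0.3 kcal/mol, which counts as about the same. And the step to the other level? Here set against B3LYP-D3(BJ)/def2-SVP, M06-2X/def2-TZVP//B3LYP-D3(BJ)/def2-SVP raises the barrier, counted from the minimum at the reactant end of the path, by 3.4 kcal/mol, both in electronic energy in the gas phase.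

Now you can take in the barriers themselves, in that order of levels: on the geometries optimised at B3LYP-D3(BJ)/def2-SVP, the saddle point's and those of the minima on both sides, the barrier in electronic energy above the minimum at the reactant end of the path in the gas phase comes to 86.3 kcal/mol at B3LYP-D3(BJ)/def2-SVP, 86.6 kcal/mol at B3LYP/def2-SVP and 89.7 kcal/mol at M06-2X/def2-TZVP.

What about the energy of the product end against the reactant end? At the level of the geometries the calculation finds a reaction energy of 63.8 kcal/mol in electronic energy between the minima at the two ends of the path at B3LYP-D3(BJ)/def2-SVP in the gas phase. For the second level you get a reaction energy of 63.2 kcal/mol in electronic energy between the minima at the two ends of the path at B3LYP/def2-SVP//B3LYP-D3(BJ)/def2-SVP in the gas phase. The third level yields a reaction energy of 71.1 kcal/mol in electronic energy between the minima at the two ends of the path at M06-2X/def2-TZVP//B3LYP-D3(BJ)/def2-SVP in the gas phase.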